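The five-membered oxygen ring, its uracil base, the hydroxymethyl arm and both ring hydroxyl groups come through this step untouched, and all the action sits at the vinyl group on the ring's quaternary carbon. Here is the step: `[RhH:1]<-1(<-[C-:2]#[O+])(<-[CH2:4]=[CH:5]1[C@]1(CO)O[C@@H](n2ccc([nH]c2=O)=O)[C@H](O)[C@@H]1O)(<-[C-]#[O+])<-[P](C1CCCCC1)(C1CCCCC1)C1CCCCC1>>[Rh:1](<-[C-]#[O+])([C@H:5]([CH3:4])[C@]1([C@@H](O)[C@@H](O)[C@@H](O1)n1c(=O)[nH]c(cc1)=O)CO)(<-[P](C1CCCCC1)(C1CCCCC1)C1CCCCC1)<-[C-:2]#[O+]`. Behind both energies and geometries stands a neural network potential, OrbMol v2. Start by reading the metal. The ligands on Rh1 at the start include tricyclohexylphosphine and two carbon monoxide ligands. The vinyl group holds Rh1 side-on through C4 and C5, and H1 sits directly on the metal, which makes five ligands in all. Now for the atoms that move. In the drawing C4-H1 forms while Rh1-H1 and Rh1-C4 break. H1 lands on the terminal carbon, which turns C4 into a methyl group, while C5, the inner vinyl carbon, stays on the metal through a single bond. The change drawn is an insertion of an alkene into a rhodium-hydrogen bond that gives the branched alkyl. Rh1 ends with four ligands, and C5 becomes a new stereocentre carrying rhodium, hydrogen, methyl and the ring carbon.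

What does the drawing leave open? How does the alkene lie against the rhodium-hydrogen bond at the start? How many ligand arrangements stand behind the numbers? How far is H1 from C4 at the top of the path, and how much of the alkene survives there? What does the step cost, and where does it end up?

Take the orientation first. The alkene starts turned across the bond from Rh1 to H1 and must line up on the way. One arrangement of the ligands was computed. Next comes the shape, starting with the departing hydrogen. Rh1-H1 runs from 1.55 Å before the step to 1.60 Å at the saddle. C4-H1 passes from 1.64 Å at the saddle to 1.09 Å after the step. At the saddle point the angle C5-Rh1-H1 comes to 78°. Then the carbons on the metal. Rh1-C4 is 2.25 Å at the saddle point, and Rh1-C5 measures 2.17 Å at the saddle. C5-C4 moves from 1.39 Å through 1.42 Å at the saddle point to 1.54 Å. The carbonyl on the metal gets a look too. Rh1-C2 runs from 1.95 Å before the step to 1.93 Å in the transition state.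

Now for the energetics. OrbMol v2 aims to copy ωB97M-V/def2-TZVPD, and a small network taught at that level on similar steps corrected its electronic energies. Both energy values below sit on that corrected scale. Counting starts at the first minimum, in gas-phase electronic energy. The path runs through a saddle point 7.7 kcal/mol above the start. One starting conformer lies behind the barrier. The second minimum sits 7.1 kcal/mol below the first. One caveat belongs in these notes for the barrier. Electronic energies contain no zero-point energy, while a hydrogen moves in this step. These notes cover this single insertion and stop there. Just this step of the cycle was computed.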